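Let us stand at the board and read the two partners as drawn. The one on the left is `CC1(C)CC(=O)[N-:2][N+:4]1=[CH2:1]`. It holds a five-membered ring. The ring nitrogen N4 carries the positive formal charge and the methylene end C1, joined to it by a double bond, and its carbon neighbour in the ring bears two methyl groups. Its nitrogen neighbour, N2, carries the negative formal charge and is bonded to the carbonyl carbon. A ring methylene group links that carbonyl carbon to the carbon with the two methyl groups. The partner on the right is `N#CC[N:8]=[CH2:7]`: the methylene end C7 is joined by a double bond to N8, which bears the cyanomethyl group and no formal charge. C1 and C7 each carry two hydrogens.

Now the whole step: `CC1(C)CC(=O)[N-:2][N+:4]1=[CH2:1].N#CC[N:8]=[CH2:7]>>CC1(C)CC(=O)[N:2]2[N:4]1[CH2:1][N:8](CC#N)[CH2:7]2`. As drawn, from left to right, this step is a 1,3-dipolar cycloaddition of an azomethine imine to an imine.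

Two bonds form, C1-N8 and N2-C7. C1-N4 drops to a single bond, and N8-C7 drops to a single bond as well. On the product side, N8 is bonded to both C1 and C7, N2 and N4 are still bonded to each other, and the methyl groups, the carbonyl group and the cyanomethyl group stay where they stand. The transition state we are after is exo.

Two conventions come next. For the bonds, by bond order is meant the Wiberg bond order in the IAO basis, by charge the IAO charge. For the energies, here the level is B3LYP-D3(BJ)/def2-SVP in the gas phase, energies are told in electronic energy and a barrier is measured from the complex of the two partners, save where something else is named.

Our eyes go to the pair C1 and N8 and the pair N2 and C7: at 27% of the stretch of the path in which the bonds change, the electronic energy at B3LYP-D3(BJ)/def2-SVP in the gas phase is 10.3 kcal/mol above the complex of the two partners, with C1-N8 at 2.49 Å (bond order 0.11), N2-C7 at 2.31 Å (0.17).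

How high is the transition state? The climb comes out as a 17.0 kcal/mol barrier in electronic energy above the complex of the two partners at B3LYP-D3(BJ)/def2-SVP in the gas phase. Beside it stands a 17.5 kcal/mol barrier in electronic energy above the complex of the two partners at ωB97M-V/def2-TZVP//B3LYP-D3(BJ)/def2-SVP in the gas phase. Where does that transition state lie on the path? 57% of the stretch of the path in which the bonds change lies before the transition state. And how far have the forming bonds come there? The two forming bonds have made 43% of their change in bond order at the transition state, on average: by that measure (under 40% early, over 60% late) it is central; where it lies on the way, in per cent of the stretch, is another measure.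

Now the two new bonds against each other. Do N2-C7 and C1-N8 change together, or one after the other? Along the path N2-C7 and C1-N8 change together. And at the transition state, which of the two has come further? N2-C7 and C1-N8 are about equally far along at the transition state. At which point of the stretch does each bond reach the middle of its change? N2-C7 reaches half of its change at 59% of the stretch of the path in which the bonds change, and C1-N8 reaches half of its change at 62% of that stretch. Along the path the bonds change in one stage.

We turn to C1-N8 and N2-C7 once more: at 96% of the stretch of the path in which the bonds change, the electronic energy at B3LYP-D3(BJ)/def2-SVP in the gas phase is 9.7 kcal/mol below the complex of the two partners, with C1-N8 at 1.57 Å (bond order 0.91), N2-C7 at 1.54 Å (0.92). At 96% of that stretch the path is not yet at its end: the energy there lies 12.1 kcal/mol above the minimum at the product end of the path. The calculation gives a reaction energy that comes to -21.8 kcal/mol in electronic energy between the minima at the two ends of the path at B3LYP-D3(BJ)/def2-SVP in the gas phase.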